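What changes, atom by atom, between the two sides of this step? Let us take it patiently, and begin with the groups at the reacting atoms in the reaction as drawn: `Fc1c(F)c(F)c([C:2]#[N+:5][S-:8])c(F)c1F.C[C:1]#[C:3]C=O>>C[c:1]1[s:8][n:5][c:2](-c2c(F)c(F)c(F)c(F)c2F)[c:3]1C=O`. On the left, a pentafluorophenyl ring sits on C2, a methyl group sits on C1, and a formyl group sits on C3. The step drawn here, read from left to right, is a 1,3-dipolar cycloaddition of a nitrile sulfide to an alkyne.

One molecule on the left, `Fc1c(F)c(F)c([C:2]#[N+:5][S-:8])c(F)c1F`, is the nitrile sulfide. Its chain links C2 to N5 and N5 to S8. C2-N5 is drawn as a triple bond, N5 carries a formal plus charge, and S8 carries a formal minus charge and has N5 as its one neighbour. In the aryl ring, every carbon except the one bonded to C2 holds a fluorine. The other molecule, `C[C:1]#[C:3]C=O`, is the alkyne: C1 and C3 are joined by a triple bond, and neither holds a hydrogen.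

The right side is one molecule, `C[c:1]1[s:8][n:5][c:2](-c2c(F)c(F)c(F)c(F)c2F)[c:3]1C=O`, and it has no formal charges. Its new ring is five-membered. The atoms of that ring, in order, are S8, N5, C2, C3 and C1. C2-C3 forms, a new bond from the nitrile carbon to the carbon bearing the formyl group. S8-C1 forms, a new bond from sulfur to the carbon bearing the methyl group. No bond breaks as drawn. C2-N5 and C3-C1, each a triple bond on the left, are bonds of the ring on the right.

The comparison is of electronic energies in the gas phase; one set of geometries, optimised at B3LYP-D3(BJ)/def2-SVP, serves both levels; by reaction energy is meant the difference between the separate, relaxed molecules of the two sides. This step's reaction energy is -73.0 kcal/mol at B3LYP/def2-SVP and -82.9 kcal/mol at B3LYP-D3(BJ)/def2-SVP, a shift of -9.9 kcal/mol. Within the class, over 396 counted steps, the shift has a median of -8.8 kcal/mol, eight of ten from -10.6 kcal/mol to -7.0 kcal/mol; this step is among those counted and lies inside that span. For a further step in this class, its reaction energy at B3LYP/def2-SVP less 8.8 kcal/mol stands for the one at B3LYP-D3(BJ)/def2-SVP; 1.8 kcal/mol is the margin (how far that span reaches from its median); the margin is on the shift between the two levels alone, not on how accurate either level is. For this step the rule yields -73.0 kcal/mol less 8.8 kcal/mol, that is -81.8 kcal/mol; the value computed at B3LYP-D3(BJ)/def2-SVP is -82.9 kcal/mol; the two values lie 1.1 kcal/mol apart, inside the margin. This step's reaction energy is better taken from ωB97M-V/def2-TZVP, which on the same geometries gives -91.9 kcal/mol.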